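`C[SiH:4](C)[CH2:6]/[CH:3]=[CH:7]/C(=O)C(F)(F)F`

Which bonds are made and broken among Si4, C6, C3 and C7 can be read from the labelled reaction `C[SiH:4](C)[CH2:6]/[CH:3]=[CH:7]/C(=O)C(F)(F)F>>C[SiH:4](C)[C@H:7](C(=O)C(F)(F)F)[CH:3]=[CH2:6]`. The step drawn here, read from left to right, is a 1,3-silyl shift of an allylsilane. The reactant is one open-chain molecule with no ring in it, and the product is an isomer of it. Si4 bears two methyl groups and one hydrogen, and its fourth bond runs to the methylene carbon C6. C6 carries two hydrogens and is joined by a single bond to C3. C3 and C7 share the carbon-carbon double bond, each with one hydrogen on it. This double bond is drawn trans, with C6 on one side and the carbonyl carbon on the other. C7 is bonded to the carbonyl carbon of a ketone, whose other substituent is a trifluoromethyl group. The three carbons C6, C3 and C7 thus form an allyl unit, with Si4 on one end of it and the ketone on the other. Four bonds change, all of them among Si4 and these three carbons. The new bond Si4-C7 forms, and the bond Si4-C6 breaks. C6-C3 rises to a double bond, and C3-C7 drops to a single bond. The methyl groups and the hydrogen on Si4, the carbonyl group and the trifluoromethyl group keep all their bonds. In the product, C6 and C3 make up a terminal vinyl group, and C7 is a stereocentre that bears Si4, the vinyl group, the carbonyl carbon and one hydrogen. B3LYP-D3(BJ)/def2-SVP, gas phase, for energies, geometries and harmonic frequencies alike; in this class one molecule passes through the saddle point, and both barriers count from the reactant at its lowest located minimum. Vibrations keep half a quantum each even at absolute zero: the zero-point energy; its change on the way to the saddle point goes into the barrier. The barrier goes from 39.3 kcal/mol in electronic energy to 38.6 kcal/mol with zero-point energy: by -0.7 kcal/mol. 145 reactions counted for the class: a median correction of -1.1 kcal/mol, four in five between -1.3 kcal/mol and -0.9 kcal/mol. For a further reaction of the class: its electronic barrier less 1.1 kcal/mol, margin 0.2 kcal/mol: enough in at least four of five counted reactions. Here: 39.3 kcal/mol less 1.1 kcal/mol leaves 38.2 kcal/mol, against 38.6 kcal/mol computed: 0.4 kcal/mol apart, outside the margin.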